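How far along its path does the saddle point of this step lie, and where does that place stand among the steps of its class?

At the reactant end of the path, before any bond has started to change, there is one molecule, `CC(C)/[CH:1]=[CH:9]/[CH2:6][Se@:4](C)=[O:2]`. The step as drawn is `CC(C)/[CH:1]=[CH:9]/[CH2:6][Se@:4](C)=[O:2]>>CC(C)[C@H:1]([CH:9]=[CH2:6])[O:2][Se:4]C`, and the plain structure of its product is `C=C[C@H](O[Se]C)C(C)C`. The step drawn here, read from left to right, is a [2,3]-sigmatropic rearrangement of an allylic sulfoxide or selenoxide (the Mislow-Evans type).

Reading the reactant from its carbon end, an isopropyl group sits on C1, which carries one hydrogen and is double-bonded to C9. C9 carries one hydrogen and is joined to the methylene carbon C6. C6 is bound to Se4, and Se4 carries a methyl group and the oxygen O2, drawn with a double bond to selenium. The double bond between C1 and C9 is drawn trans, Se4 is drawn as a stereocentre, and the reactant has no ring. Apart from the chain itself, only hydrogen sits on C9 and C6. Five atoms therefore do the reacting: O2, Se4, C6, C9 and C1, an open chain with oxygen at one end and the carbon bearing the isopropyl group at the other.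

In the product, the two ends of that chain are joined. C1-O2 forms, a new bond between that carbon and the oxygen. C6-Se4 breaks, and selenium is parted from the methylene carbon. C1-C9 drops to a single bond, C9-C6 rises to a double bond, and Se4-O2 drops to a single bond. One bond forms, one breaks, and three change their order, all in the same step.

The product has C1 as a stereocentre, bearing a hydrogen, the isopropyl group, O2 and C9. C9 and C6 make up a terminal vinyl group, with C6 as its methylene end. O2 links C1 to Se4, and the neighbours of Se4 are O2 and the methyl group. None of the bonds within the isopropyl or methyl groups is among those that change.

At the saddle point the reacting atoms form a ring of five atoms: C1, C9, C6, Se4 and O2. The two bonds to follow along the path are C1-O2, which forms, and C6-Se4, which breaks.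

A bond's progress is the share made of its change in Wiberg bond order from end to end of the path; the energies, electronic, in the gas phase, at B3LYP-D3(BJ)/def2-SVP, count from the minimum at the reactant end of the path. The barrier comes to 7.7 kcal/mol, the reaction energy to -18.2 kcal/mol. The saddle point in numbers: C1-O2 2.15 Å (bond order 0.31) and C6-Se4 2.49 Å (bond order 0.42). The 43 steps of its class, computed alike, have a median of 45% for how far the two forming and breaking bonds have come at the saddle point, and eight of ten lie between 39% and 48%; here it is 38% on the mean: this step lies at the lower edge of that span, within a point of its end. These steps split at their median reaction energy, -10.6 kcal/mol: the more downhill half has its saddle points at a median of 42%, the other half at 47%: in this class the bonds have come less far at the saddle points of the more downhill steps; this step is of the more downhill half. Beside two other classes computed alike, from the most downhill on, each with its median reaction energy and the median of how far the bonds have come at its saddle points: 78 steps of the kind a Diels-Alder reaction with an alkyne as the dienophile: -54.9 kcal/mol, 29%; this step's own class, 43 steps: -10.6 kcal/mol, 45%; 48 steps of the kind a Nazarov cyclisation: -4.2 kcal/mol, 43%. On a next step of this step's class allow for 6 points to either side of the class's median: eight of ten or more of its steps lie within that; less far the more downhill that next step is. At the more reliable ωB97M-V/def2-TZVP the median reaction energy for this step's class would be about -2 kcal/mol in place of -10.6 kcal/mol. At ωB97M-V/def2-TZVP the median reaction energy for the Nazarov cyclisation would be about -6 kcal/mol in place of -4.2 kcal/mol.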